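Student: How does this three-nitrogen chain pick up the alkene, and where on the way does the energy peak?

Tutor: The bonds to be made in `COC(=O)[N-:9]/[N+:3](C)=[N:8]/C.N#CC[CH:2]=[CH2:1]>>COC(=O)[N:9]1[N:3](C)[N:8](C)[C@@H:2](CC#N)[CH2:1]1` are two, N8-C2 and N9-C1. Among those drawn, C2-C1 drops to a single bond and N8-N3 drops to a single bond.

Take the left partner on its own, `C/[N:8]=[N+:3](\C)[N-:9]C(=O)OC`. It is a chain of three nitrogens with N3 in the middle. N3 carries a methyl group and a formal positive charge. N8, at one end, carries a methyl group and is drawn double-bonded to N3. N9, at the other end, carries a formal negative charge and the methoxycarbonyl group. The other partner, `[CH2:1]=[CH:2]CC#N`, is an alkene: C1 is its methylene end, and C2 carries the cyanomethyl group. So each end of the nitrogen chain has a carbon to meet: N8 takes C2, and N9 takes C1.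

In the product, `COC(=O)[N:9]1[CH2:1][C@H:2](CC#N)[N:8](C)[N:3]1C`, the formal charges are gone. The drawn product has a five-membered ring. Walking round it from N9, you pass C1, C2, N8 and N3 and come back to N9. C2 is now a stereocentre with the cyanomethyl group on it, and the methoxycarbonyl group stays on N9.

The step drawn here, read from left to right, is a 1,3-dipolar cycloaddition of an azimine to an alkene.

That gives us the map, and it leaves two questions open. How high is the barrier on the way to the ring, and where along the path does the transition state lie? Two conventions come in here. The level is B3LYP-D3(BJ)/def2-SVP in the gas phase and the energies are given in electronic energy, unless something else is named; a barrier is counted from the complex of the two partners. By bond order is meant the Wiberg bond order in the IAO basis, by charge the IAO charge.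

Now put your finger on N8-C2 and N9-C1. 3% into the stretch of the path in which the bonds change, the electronic energy at B3LYP-D3(BJ)/def2-SVP in the gas phase stands at 4.7 kcal/mol above the complex of the two partners; N8-C2 is 2.68 Å long (bond order 0.05), N9-C1 is 2.67 Å long (0.06).

Where, then, does the transition state lie? The transition state comes at 51% of the stretch of the path in which the bonds change.

And how far have the bond changes come at that point? Judged by how far the bond changes have come, the transition state is early.

How high is the barrier? The calculation gives a barrier of 13.1 kcal/mol in electronic energy above the complex of the two partners at B3LYP-D3(BJ)/def2-SVP in the gas phase. Next to that number stands a barrier of 16.8 kcal/mol in electronic energy above the complex of the two partners at ωB97M-V/def2-TZVP//B3LYP-D3(BJ)/def2-SVP in the gas phase. The path has a single stage.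

Now go over the top and look at N8-C2 and N9-C1 once more. 76% into the stretch of the path in which the bonds change, the electronic energy at B3LYP-D3(BJ)/def2-SVP in the gas phase stands at 2.7 kcal/mol above the complex of the two partners; N8-C2 is 1.90 Å long (bond order 0.71), N9-C1 is 1.77 Å long (0.74). At 76% of that stretch the path is not yet at its end: the energy there lies 32.5 kcal/mol above the minimum at the product end of the path. The step has a -29.8 kcal/mol reaction energy in electronic energy between the minima at the two ends of the path at B3LYP-D3(BJ)/def2-SVP in the gas phase.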